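For `C[C:2]#[C:4]C.Cl[B:8](Cl)[Cl:5]>>C/[C:2](=[C:4](\C)[Cl:5])[B:8](Cl)Cl`, what is the barrier at two levels of theory, and what is to be allowed for on a next step of its class? Two bonds have to be made, C2-B8 and C4-Cl5, and one has to be broken, B8-Cl5. As drawn, from left to right, this step is a haloboration of an alkyne, boron and the halogen adding to one side over four centres. The alkyne `C[C:2]#[C:4]C` carries the triple bond between C2 and C4, and each of these carbons bears one methyl group. The second molecule, `Cl[B:8](Cl)[Cl:5]`, is boron trichloride: B8 bears three chlorine atoms, Cl5 among them. The triple bond between C2 and C4 becomes a double bond in the product `C/[C:4]([Cl:5])=[C:2](\C)[B:8](Cl)Cl`, where C2 bears its methyl group and boron with two chlorines, and C4 bears its methyl group and Cl5. The drawing places B8 and Cl5 on the same side of that double bond. Geometries from B3LYP-D3(BJ)/def2-SVP; on them electronic energies in the gas phase, barriers from the separated molecules. 8.2 kcal/mol at B3LYP-D3(BJ)/def2-SVP, 11.6 kcal/mol at B3LYP-D3(BJ)/def2-TZVP: this step's barrier moves by +3.4 kcal/mol between the two. The 87 steps of its class computed alike show +4.1 kcal/mol in the median for that change, eight of ten between +2.8 kcal/mol and +5.2 kcal/mol: this step lies inside that span. Take what B3LYP-D3(BJ)/def2-SVP gives for the barrier of a next step computed alike, add the class's median, and the result estimates the B3LYP-D3(BJ)/def2-TZVP barrier within an allowance of 1.3 kcal/mol: it held in eight of ten or more of these steps. Taken as it is, this step's barrier at B3LYP-D3(BJ)/def2-SVP misses the one at B3LYP-D3(BJ)/def2-TZVP by 3.4 kcal/mol; the class's median added gives a sum of 12.3 kcal/mol, 0.7 kcal/mol away: within the allowance. This step is itself among the 87 steps counted.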